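Bonds to make in `CCC[C:1]#[N+:2][S-:5].CCS[CH:4]=[CH2:8]>>CCC[C:1]1=[N:2][S:5][CH2:8][C@@H:4]1SCC`: C1-C4 and S5-C8. Bonds to break: none, as drawn. C4-C8 drops to a single bond, and C1-N2 drops to a double bond.

Who is who on the left: C1 carries the propyl chain and is triply bonded to N2, which bears the formal plus charge. N2 stands between C1 and S5, and S5 bears the formal minus charge. In the alkene, C4 carries the ethylthio group and C8 is the bare methylene end. So C1 gets bonded to the substituted carbon C4, and S5 to the methylene end C8. The product ring has five members: C1, N2, S5, C8 and C4, with the propyl chain still on C1 and the ethylthio group still on C4.

The step drawn here, read from left to right, is a 1,3-dipolar cycloaddition of a nitrile sulfide to an alkene.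

Now the energy questions. How high is the saddle point between the two sides? How much energy separates the two sides? And how far do these numbers differ from one level to the next?

Note to self on method: the saddle point and the minima on both sides were optimised at B3LYP-D3(BJ)/def2-SVP, and each other level below is a single point on those geometries. The level is B3LYP-D3(BJ)/def2-SVP in the gas phase and the energies are given in electronic energy, unless something else is named; a barrier is counted from the separated molecules.

Start with the geometry's own level, where the calculation gives a 3.4 kcal/mol barrier in electronic energy above the separated molecules at B3LYP-D3(BJ)/def2-SVP in the gas phase. The step as a whole comes with a -44.0 kcal/mol reaction energy in electronic energy between the separate, relaxed molecules of the two sides at B3LYP-D3(BJ)/def2-SVP in the gas phase.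

Next on my list, on the same geometries, the saddle point comes with a 9.4 kcal/mol barrier in electronic energy above the separated molecules at M06-2X/6-311+G(d,p)//B3LYP-D3(BJ)/def2-SVP in the gas phase. For the whole step, those geometries come with a -45.1 kcal/mol reaction energy in electronic energy between the separate, relaxed molecules of the two sides at M06-2X/6-311+G(d,p)//B3LYP-D3(BJ)/def2-SVP in the gas phase. In electronic energy in the gas phase, the change from B3LYP-D3(BJ)/def2-SVP to M06-2X/6-311+G(d,p)//B3LYP-D3(BJ)/def2-SVP raises the barrier, counted from the separated molecules, by 6.0 kcal/mol.

The remaining single points stand on those geometries too, and the saddle point now carries a 9.5 kcal/mol barrier in electronic energy above the separated molecules at ωB97M-V/def2-TZVP//B3LYP-D3(BJ)/def2-SVP in the gas phase. Going from the two molecules to the ring, the calculation has a -49.2 kcal/mol reaction energy in electronic energy between the separate, relaxed molecules of the two sides at ωB97M-V/def2-TZVP//B3LYP-D3(BJ)/def2-SVP in the gas phase. In electronic energy in the gas phase, the change from B3LYP-D3(BJ)/def2-SVP to ωB97M-V/def2-TZVP//B3LYP-D3(BJ)/def2-SVP raises the barrier, counted from the separated molecules, by 6.1 kcal/mol.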